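Two bonds have to be made in `COC(=O)[C:1]#[N+:4][O-:6].O=S(=O)(c1ccc(Cl)cc1)[C:5]#[N:9]>>COC(=O)[c:1]1[n:4][o:6][c:5](S(=O)(=O)c2ccc(Cl)cc2)[n:9]1`: C1-N9 and O6-C5. Nothing has to come apart entirely. C1-N4 and N9-C5 are each drawn triple on the left, and on the right both lie in the new ring, which closes through C1, N4, O6, C5 and N9. C1 carries the ester group, and C5 carries the sulfonyl group with its chlorophenyl ring.

The step drawn here, read from left to right, is a 1,3-dipolar cycloaddition of a nitrile oxide to a cyano group.

Let us write down what we have. The saddle point and the minima on both sides were optimised at B3LYP-D3(BJ)/def2-SVP, and at the saddle point the reacting atoms form a ring of five atoms. Every other level on our board is a single point on those structures. That leaves us with two questions. How high is this saddle point at its own level? And what barrier does each other level give for it?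

Energies are given in electronic energy at B3LYP-D3(BJ)/def2-SVP in the gas phase and a barrier is counted from the separated molecules, unless something else is named. For the level of the optimisation, the calculation gives a barrier of 7.4 kcal/mol above the separated molecules, in electronic energy at B3LYP-D3(BJ)/def2-SVP in the gas phase.

Now we go through the single points, beginning with a change of basis set, which brings a barrier of 6.1 kcal/mol above the separated molecules, in electronic energy at B3LYP-D3(BJ)/6-31G(d)//B3LYP-D3(BJ)/def2-SVP in the gas phase. We keep that basis set and change the functional, and we write down a barrier of 10.7 kcal/mol above the separated molecules, in electronic energy at M06-2X/6-31G(d)//B3LYP-D3(BJ)/def2-SVP in the gas phase. Back on the basis set of the optimisation, the next entry is a barrier of 7.8 kcal/mol above the separated molecules, in electronic energy at PBE0-D3(BJ)/def2-SVP//B3LYP-D3(BJ)/def2-SVP in the gas phase. Beside it we put a barrier of 11.5 kcal/mol above the separated molecules, in electronic energy at ωB97X-D/def2-SVP//B3LYP-D3(BJ)/def2-SVP in the gas phase. The last entry on the board is a barrier of 11.5 kcal/mol above the separated molecules, in electronic energy at ωB97M-V/def2-TZVP//B3LYP-D3(BJ)/def2-SVP in the gas phase.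

Now the other end of the path. What separates the two sides in energy? We start with a -56.0 kcal/mol reaction energy between the separate, relaxed molecules of the two sides, in electronic energy at B3LYP-D3(BJ)/def2-SVP in the gas phase. The next line holds a -59.3 kcal/mol reaction energy between the separate, relaxed molecules of the two sides, in electronic energy at B3LYP-D3(BJ)/6-31G(d)//B3LYP-D3(BJ)/def2-SVP in the gas phase. Under it we write a -65.5 kcal/mol reaction energy between the separate, relaxed molecules of the two sides, in electronic energy at M06-2X/6-31G(d)//B3LYP-D3(BJ)/def2-SVP in the gas phase. Then comes a -64.0 kcal/mol reaction energy between the separate, relaxed molecules of the two sides, in electronic energy at PBE0-D3(BJ)/def2-SVP//B3LYP-D3(BJ)/def2-SVP in the gas phase. The line after that has a -62.5 kcal/mol reaction energy between the separate, relaxed molecules of the two sides, in electronic energy at ωB97X-D/def2-SVP//B3LYP-D3(BJ)/def2-SVP in the gas phase. We close the column with a -61.1 kcal/mol reaction energy between the separate, relaxed molecules of the two sides, in electronic energy at ωB97M-V/def2-TZVP//B3LYP-D3(BJ)/def2-SVP in the gas phase.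

Back to the barriers, and this time we set each one against the level of the optimisation, in the order we used on the board. How large is each shift, and which way does it go? We take them line by line.

Going from B3LYP-D3(BJ)/def2-SVP to B3LYP-D3(BJ)/6-31G(d)//B3LYP-D3(BJ)/def2-SVP, in electronic energy in the gas phase, lowers the barrier, counted from the separated molecules, by 1.3 kcal/mol. On the next line, going from B3LYP-D3(BJ)/def2-SVP to M06-2X/6-31G(d)//B3LYP-D3(BJ)/def2-SVP, in electronic energy in the gas phase, raises the barrier, counted from the separated molecules, by 3.3 kcal/mol. Then, going from B3LYP-D3(BJ)/def2-SVP to PBE0-D3(BJ)/def2-SVP//B3LYP-D3(BJ)/def2-SVP, in electronic energy in the gas phase, moves the barrier, counted from the separated molecules, by 0.4 kcal/mol: the two values count as about the same. One line down, going from B3LYP-D3(BJ)/def2-SVP to ωB97X-D/def2-SVP//B3LYP-D3(BJ)/def2-SVP, in electronic energy in the gas phase, raises the barrier, counted from the separated molecules, by 4.1 kcal/mol. Finally, going from B3LYP-D3(BJ)/def2-SVP to ωB97M-V/def2-TZVP//B3LYP-D3(BJ)/def2-SVP, in electronic energy in the gas phase, raises the barrier, counted from the separated molecules, by 4.1 kcal/mol.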